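The drawing to read is `O=c1n(c2c(N(C[CH:2]=[CH2:9])[C@@H](N2)N/N=C/c2ccc(O)cc2O)c(=O)n1C)C.[O-:6][N+:5]#[C:3]c1ccc(F)cc1>>N1(C[C@@H:2]2[CH2:9][C:3](=[N:5][O:6]2)c2ccc(cc2)F)c2c(N[C@H]1N/N=C/c1c(O)cc(cc1)O)n(c(=O)n(c2=O)C)C`. On the left, C2 and C9 are the two alkene carbons of an allyl group. C9 is a bare methylene end. C2 carries a hydrogen and the methylene link to a nitrogen of a fused ring system. In the second molecule, C3 bears the fluorophenyl ring and is joined to N5, which is joined to O6.

This is a cycloaddition of a nitrile oxide to a terminal alkene.

Which bonds have to change? C9-C3 forms and C2-O6 forms, C9-C2 drops to a single bond, and C3-N5 drops to a double bond. The product's new ring has five atoms.

What barrier should the structures suggest? The forecaster was given the drawings, the changing bonds, the method and the questions, and no number. The forecaster reasoned that the alkene was essentially unactivated, since a methylene group kept the ring system apart from it. The forecaster thought the effects of the fluorine on the nitrile oxide would nearly cancel. The barrier was expected to come mainly from bending the nitrile oxide at C3 and at nitrogen. The forecaster reasoned that contact between the large, polar substrate and the aryl ring would lower the apparent barrier.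

What shape should the transition state have? The forecaster expected it to be early and unequal in its two new bonds. The forecaster reasoned that C9-C3 would be the shorter, because the terminal C9 should meet C3 with good orbital overlap. The forecaster expected C2-O6 to be the longer, because of the substituent on C2 and because oxygen should form longer partial bonds. Both geometries and energies are those of the neural network potential OrbMol v2. The potential was fitted to ωB97M-V/def2-TZVPD. Geometries and energies both carry a correction from a small network trained on related steps at the potential's target DFT level.

Now the transition state: how long are the two new bonds there? The saddle point shows 2.19 Å for C9-C3 and 2.33 Å for C2-O6. The product has C9-C3 measuring 1.50 Å at the product end of the path and a C2-O6 distance of 1.45 Å at the product end. The blind forecast of 2.25 Å for C9-C3 in the transition structure proved 0.06 Å too long. On the carbon-oxygen side, the forecast of 2.40 Å for C2-O6 was 0.07 Å too long.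

What do the bond orders say of the same picture? GFN2-xTB yielded charges and Wiberg bond orders. The saddle point carries a bond order of 0.26 for C9-C3 in the transition structure and a bond order of 0.17 for C2-O6. Within the partners stand a bond order of 1.70 for C9-C2, a bond order of 2.06 for C3-N5 and a bond order of 1.37 for N5-O6.

Which partner gives electrons? The substrate has given up electron density at the saddle point, and the fluorophenyl nitrile oxide has taken up electron density at the transition state.

How large is the barrier? The zero is the separate molecules, in gas-phase electronic energy. The calculation shows a 4.5 kcal/mol barrier. The blind forecast of 10.0 kcal/mol for the barrier ended up 5.5 kcal/mol too high. The path began from one initial conformer.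

Where does the step come out? On the product side stands an energy of reaction of -59.4 kcal/mol, between the separated, relaxed molecules of both sides.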